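The structures as drawn are `COC[N+:1](=[CH2:5])[C-:10](C)[CH:6]=[C:2](C)[CH3:9]>>COC[N:1]([CH3:5])/[C:10](C)=[CH:6]\[C:2](C)=[CH2:9]`. The step drawn here, read from left to right, is a [1,6] shift of hydrogen from a methyl group, cis to the dipole on the far carbon of the vinyl group, to the methylene end of a vinyl azomethine ylide, giving an N-methyl-1-aminodiene.

In the reactant, N1 bears a methoxymethyl group and a formal positive charge, and it is doubly bonded to C5, a methylene carbon. N1 is also bonded to C10, which bears a formal negative charge and a methyl group. C10 is joined to C6, a carbon with one hydrogen, and C6 is doubly bonded to C2. C2 carries two methyl groups, and one of them is C9, the carbon that holds H9. The product has no formal charges. In it, N1 has three single bonds, to the methoxymethyl group, to C10 and to C5, and C5 is a methyl carbon. C9 is a methylene end with two hydrogens. H9-C5 is the new bond, and H9-C9 is lost, as H9 passes from C9 to C5. C9-C2 rises to a double bond, and C6-C10 rises to a double bond. C2-C6 drops to a single bond, and N1-C5 drops to a single bond.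

A reaction energy is the difference between the reactant and the product, each at its lowest located minimum; the energies are electronic, in the gas phase; both levels are run on one set of geometries, from B3LYP-D3(BJ)/def2-SVP. For this step the calculation gives a reaction energy of -25.7 kcal/mol at M06-2X/def2-TZVP and of -27.7 kcal/mol at ωB97M-V/def2-TZVP; the shift is -2.0 kcal/mol. Among the 127 steps counted for this class, shifts run from -2.6 kcal/mol to -1.0 kcal/mol in eight cases of ten, with a median of -1.7 kcal/mol; this step, one of those counted, lies inside that span. With a further step of this class in hand, its reaction energy at M06-2X/def2-TZVP less 1.7 kcal/mol stands for the one at ωB97M-V/def2-TZVP; 0.9 kcal/mol is the margin, as far as that span reaches from the median; such a margin covers the move from one level to the other and says nothing of the error left at the second; 0.9 kcal/mol of margin on a median of 1.7 kcal/mol is more than half: what carries to a further step is the direction of the shift more than its size. For this step the rule yields -25.7 kcal/mol less 1.7 kcal/mol, that is -27.4 kcal/mol; at ωB97M-V/def2-TZVP the calculation gives -27.7 kcal/mol; the difference, 0.3 kcal/mol, is inside the margin; taken over unchanged, the value at M06-2X/def2-TZVP would lie 2.0 kcal/mol from the one at ωB97M-V/def2-TZVP.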